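I start with what is drawn. The diazo compound is `COC(=O)[C:2](C)=[N+:3]=[N-:5]`. C2 is its carbon end, and C2 carries a methyl group and the ester group. N3 sits between C2 and N5, and N5 is the terminal nitrogen with no group on it. The alkyne is `c1cc([C:8]#[CH:4])ccn1`. C8 bears the pyridyl ring. C4 bears a hydrogen. The two ends of the diazo unit differ and the two ends of the triple bond differ, so there are two ways to join these molecules.

I take the first way: `COC(=O)[C:2](C)=[N+:3]=[N-:5].c1cc([C:8]#[CH:4])ccn1>>COC(=O)[C@:2]1(C)[N:3]=[N:5][CH:4]=[C:8]1c1ccncc1`. Here C2-C8 forms and N5-C4 forms. The ring-bearing alkyne carbon bonds to the carbon end of the diazo unit, and this is the substituted carbon at carbon path.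

Now the second way: `COC(=O)[C:2](C)=[N+:3]=[N-:5].c1cc([C:8]#[CH:4])ccn1>>COC(=O)[C@@:2]1(C)[N:3]=[N:5][C:8](c2ccncc2)=[CH:4]1`. Here C2-C4 forms and N5-C8 forms. The ring-bearing alkyne carbon bonds to the nitrogen end, and this is the substituted carbon at nitrogen path.

Each path forms two bonds and closes a ring of five atoms: C2, N3, N5, C4 and C8. In both products C2-N3 drops to a single bond and C4-C8 drops from a triple to a double bond. The atoms are the same and only the pairing differs. I commit to that picture and ask how high each barrier is.

The forecaster reasoned that C2 would carry the larger share of the occupied frontier orbital. It reasoned that C2 would seek the more electrophilic alkyne carbon. The forecaster reasoned that the pyridyl ring would polarise the triple bond and make C4 that carbon. It reasoned that the methyl and ester groups on C2 would press against the pyridyl ring if C2 met C8. The forecaster expected that the substituted carbon at nitrogen path would have the lower barrier.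

Here the level is ωB97M-V/def2-TZVP//B3LYP-D3(BJ)/def2-SVP in the gas phase, energies are told in electronic energy and a barrier is measured from the separated molecules, save where something else is named. The blind forecast that the substituted carbon at nitrogen path would have the lower barrier does not hold: the barrier in electronic energy above the separated molecules at ωB97M-V/def2-TZVP//B3LYP-D3(BJ)/def2-SVP in the gas phase on the substituted carbon at carbon path, 17.0 kcal/mol, and that on the substituted carbon at nitrogen path, 16.0 kcal/mol, are about the same.

How wide is the gap? The barrier in electronic energy above the separated molecules at ωB97M-V/def2-TZVP//B3LYP-D3(BJ)/def2-SVP in the gas phase of the substituted carbon at nitrogen path and that of the substituted carbon at carbon path lie 0.9 kcal/mol apart, which counts as about the same. The substituted carbon at nitrogen path and the substituted carbon at carbon path lie too close to name a winner.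

I move on to the products, `COC(=O)[C@:2]1(C)[N:3]=[N:5][CH:4]=[C:8]1c1ccncc1` and `COC(=O)[C@:2]1(C)[CH:4]=[C:8](c2ccncc2)[N:5]=[N:3]1`. In the first, C8 stands next to C2. In the second, C8 stands next to N5. The reaction energy in electronic energy between the separate, relaxed molecules of the two sides at ωB97M-V/def2-TZVP//B3LYP-D3(BJ)/def2-SVP in the gas phase on the substituted carbon at carbon path, -50.0 kcal/mol, and that on the substituted carbon at nitrogen path, -50.0 kcal/mol, are about the same.

Next I go to the transition states themselves. In each, the reacting atoms form a ring of five atoms, and the ester carbonyl group is s-trans to the reacting C2-N3 double bond. One convention comes in here: the charges are IAO charges and the bond orders are of Wiberg's kind, in the IAO basis, at B3LYP-D3(BJ)/def2-SVP. Where on the path do they stand? The transition state is early in both paths. How far have the forming bonds and the end atoms of the diazo unit come? The two paths are about the same in the mean share of their change in bond order that the two forming bonds have made, the charge on C2 and the charge on N5, all at the transition state.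

I put my attention on what differs between the two saddle points. The synchronicity at the transition state of the substituted carbon at carbon path, 0.88, is larger than that at the transition state of the substituted carbon at nitrogen path, 0.74.

Now the two alkyne carbons, path by path. I find a charge of -0.06 e on C8 at the transition state of the substituted carbon at carbon path and a charge of -0.20 e on C4. On the other side I find a charge of -0.06 e on C8 at the transition state of the substituted carbon at nitrogen path and a charge of -0.22 e on C4.

One check remains: the barriers at the level of the geometry. The barrier in electronic energy above the separated molecules at B3LYP-D3(BJ)/def2-SVP in the gas phase on the substituted carbon at carbon path, 12.4 kcal/mol, and that on the substituted carbon at nitrogen path, 12.5 kcal/mol, are about the same.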